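Look first at what is drawn. In `CC(=O)[C:10]([NH2:5])=[O:4]`, C10 carries a double bond to O4 and an amino group through N5, and an acetyl group stands next to it. In `C[CH2:6][OH:8]`, C6 carries a methyl group, the hydrogen H6 and the oxygen O8, and O8 carries the hydrogen H8. What has to happen? H6 and H8 both change molecules: H6-C10 forms and C6-H6 breaks, while H8-O4 forms and O8-H8 breaks. C6-O8 rises to a double bond, C10-O4 drops to a single bond, and you are left with `CC=O` and `CC(=O)C(N)O`.

Where do the structures come from? The saddle point and the minima on both sides were optimised at B3LYP-D3(BJ)/def2-SVP in the gas phase. At the saddle point, six of the seven named atoms form a ring, and C10-N5 lies outside it. Every other level you meet here is a single point on those geometries. So what is open? How high is the barrier at each level, and how far does the number differ from level to level?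

Here is the convention: energies are given in electronic energy at B3LYP-D3(BJ)/def2-SVP in the gas phase, unless something else is named, and a barrier is counted from the separated molecules. Start with the level of the geometry: the step has a barrier in electronic energy above the separated molecules at B3LYP-D3(BJ)/def2-SVP in the gas phase that comes to 31.5 kcal/mol. And the next level? The same structures carry a barrier in electronic energy above the separated molecules at B3LYP/def2-SVP//B3LYP-D3(BJ)/def2-SVP in the gas phase that comes to 36.7 kcal/mol. The third level, with its other name and other basis set, yields a barrier in electronic energy above the separated molecules at M06-2X/def2-TZVP//B3LYP-D3(BJ)/def2-SVP in the gas phase that comes to 38.4 kcal/mol.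

Now the reaction energies, in the same order. The step comes with a reaction energy of 15.5 kcal/mol in electronic energy between the separate, relaxed molecules of the two sides at B3LYP-D3(BJ)/def2-SVP in the gas phase. Next stands a reaction energy of 16.0 kcal/mol in electronic energy between the separate, relaxed molecules of the two sides at B3LYP/def2-SVP//B3LYP-D3(BJ)/def2-SVP in the gas phase. The third entry is a reaction energy of 14.3 kcal/mol in electronic energy between the separate, relaxed molecules of the two sides at M06-2X/def2-TZVP//B3LYP-D3(BJ)/def2-SVP in the gas phase.

How far does each level stand from the geometry's own? Set against B3LYP-D3(BJ)/def2-SVP, B3LYP/def2-SVP//B3LYP-D3(BJ)/def2-SVP raises the barrier, counted from the separated molecules, by 5.2 kcal/mol, both in electronic energy in the gas phase. For the remaining level, set against B3LYP-D3(BJ)/def2-SVP, M06-2X/def2-TZVP//B3LYP-D3(BJ)/def2-SVP raises the barrier, counted from the separated molecules, by 6.9 kcal/mol, both in electronic energy in the gas phase.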